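Two bonds have to be made in `COC(=O)C[C:8]#[N+:4][S-:3].[CH2:5]=[CH2:2]>>COC(=O)C[C:8]1=[N:4][S:3][CH2:2][CH2:5]1`: C8-C5 and S3-C2. As drawn, from left to right, this step is a 1,3-dipolar cycloaddition of a nitrile sulfide to an alkene. The nitrile sulfide `COC(=O)C[C:8]#[N+:4][S-:3]` is drawn with a triple bond C8-N4, a positive formal charge on N4 and a negative formal charge on S3, which is bonded to N4 and to nothing else. C8 carries a methylene group, and that methylene group carries a methyl ester. The alkene `[CH2:5]=[CH2:2]` is ethene, with C5 and C2 as its two methylene ends, joined by a double bond. Ethene bears no substituent, so its two ends are alike as drawn, and the labels alone tell C5 from C2. The end atoms of the unit C8, N4, S3 are the ones that take up these two carbons. No bond has to be broken outright: in the product `COC(=O)C[C:8]1=[N:4][S:3][CH2:2][CH2:5]1`, C5-C2 drops to a single bond, and the bond between C8 and N4 is drawn double where the reactant has it triple. N4 and S3 carry no formal charge in the product. Its ring has five atoms: C8, N4, S3, C2 and C5. Every structure stays as optimised in the gas phase; a solvent model changes the energy alone; one level serves throughout, B3LYP-D3(BJ)/def2-SVP, and the energies are electronic; as its zero a barrier has the separated molecules. From the gas phase to a conductor-like polarizable continuum model of toluene this step's barrier goes from 3.8 kcal/mol to 5.3 kcal/mol; that makes a shift of +1.5 kcal/mol. With 570 steps of this class counted, the median of the shifts is +1.4 kcal/mol, and +0.9 kcal/mol to +2.3 kcal/mol is the span of eight in ten; this step is one of the counted; it lies within that span. When a further step of the class is taken up, the class's rule gives that step's barrier in the conductor-like model of toluene as the one in the gas phase plus 1.4 kcal/mol; the margin that goes with the estimate is 0.9 kcal/mol (so far does the span reach from its median); the margin speaks of the shift alone and leaves open whether the continuum model is right; with 0.9 kcal/mol of margin on 1.4 kcal/mol, eight cases of ten share the sign of the shift, while its size runs from +0.9 kcal/mol to +2.3 kcal/mol. For the step at hand, 3.8 kcal/mol plus 1.4 kcal/mol gives 5.2 kcal/mol, beside 5.3 kcal/mol computed in the conductor-like model of toluene, a distance of 0.1 kcal/mol, inside the margin; without the 1.4 kcal/mol of the rule the gap is 1.5 kcal/mol.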